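In `Clc1ccc([N:8]=[N+:9]=[N-:6])cc1.C1C[CH:1]=[CH:4]O1>>Clc1ccc([N:8]2[N:9]=[N:6][C@H:1]3CCO[C@@H:4]23)cc1`, N8 carries a benzene ring with a chlorine atom on the opposite ring carbon, N9 is the central nitrogen, and N6 is the terminal one. In the other molecule, C4 carries the ring oxygen and C1 carries a ring methylene group, and these two carbons share the double bond of a five-membered ring. Two bonds form, N8-C4 and N6-C1. C4-C1 drops to a single bond, and N8-N9 drops to a single bond. The product carries a new five-membered ring of three nitrogen atoms and two carbon atoms, fused to the oxygen ring along the former double bond. The step drawn here, read from left to right, is a 1,3-dipolar cycloaddition of an azide to an alkene.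

How high is the barrier to this step, and what exactly does that height refer to? Does one saddle point give one number, or several, once the kind of energy, the level of theory and the medium are varied?

A convention comes before any number: what follows is electronic energy at ωB97M-V/def2-TZVP on geometries from B3LYP-D3(BJ)/def2-SVP in the gas phase, with each barrier counted from the separated molecules, wherever nothing else is named. For the saddle point of this step, the calculation gives a 16.1 kcal/mol barrier at ωB97M-V/def2-TZVP//B3LYP-D3(BJ)/def2-SVP in the gas phase, in electronic energy, above the separated molecules. Zero-point energy is the vibrational energy that a molecule retains even in its lowest vibrational state. With that term included, the same saddle point carries a 17.1 kcal/mol barrier at ωB97M-V/def2-TZVP//B3LYP-D3(BJ)/def2-SVP in the gas phase, in electronic energy with zero-point energy, above the separated molecules. Next comes a 16.7 kcal/mol barrier at ωB97M-V/def2-TZVP//B3LYP-D3(BJ)/def2-SVP in the gas phase, in enthalpy, above the separated molecules. Expressed as a shift, the barrier, counted from the separated molecules, moves by 0.6 kcal/mol when enthalpy takes the place of electronic energy at B3LYP-D3(BJ)/def2-SVP in the gas phase: the two values count as about the same.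

Free energy is the next kind: the same saddle point carries a 29.3 kcal/mol barrier at ωB97M-V/def2-TZVP//B3LYP-D3(BJ)/def2-SVP in the gas phase, in free energy (harmonic, 1 atm), above the separated molecules. Expressed as a shift, the barrier, counted from the separated molecules, rises by 13.2 kcal/mol when free energy (harmonic, 1 atm) takes the place of electronic energy at B3LYP-D3(BJ)/def2-SVP in the gas phase. A different treatment of the low modes brings a 30.5 kcal/mol barrier at ωB97M-V/def2-TZVP//B3LYP-D3(BJ)/def2-SVP in the gas phase, in free energy (low modes after Grimme, 1 atm), above the separated molecules. As a shift, the barrier, counted from the separated molecules, rises by 14.4 kcal/mol when free energy (low modes after Grimme, 1 atm) takes the place of electronic energy at B3LYP-D3(BJ)/def2-SVP in the gas phase. The standard state is the last choice: a 27.4 kcal/mol barrier at ωB97M-V/def2-TZVP//B3LYP-D3(BJ)/def2-SVP in the gas phase, in free energy (harmonic, 1 M), above the separated molecules stands beside a 28.6 kcal/mol barrier at ωB97M-V/def2-TZVP//B3LYP-D3(BJ)/def2-SVP in the gas phase, in free energy (low modes after Grimme, 1 M), above the separated molecules. As shifts, the barrier, counted from the separated molecules, rises by 11.3 kcal/mol when free energy (harmonic, 1 M) takes the place of electronic energy at B3LYP-D3(BJ)/def2-SVP in the gas phase, and the barrier, counted from the separated molecules, rises by 12.5 kcal/mol when free energy (low modes after Grimme, 1 M) takes the place of electronic energy at B3LYP-D3(BJ)/def2-SVP in the gas phase.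

Now the geometries stay fixed while the method changes: the barrier in electronic energy above the separated molecules in the gas phase, always with the saddle point and the minima on both sides as optimised at B3LYP-D3(BJ)/def2-SVP, comes to 9.0 kcal/mol at B3LYP-D3(BJ)/def2-SVP, 12.9 kcal/mol at B3LYP-D3(BJ)/def2-TZVP, 9.2 kcal/mol at PBE0-D3(BJ)/def2-SVP, 14.6 kcal/mol at ωB97X-D/6-311+G(d,p) and 16.1 kcal/mol at ωB97M-V/def2-TZVP. One comparison keeps the functional and changes the basis set: set against B3LYP-D3(BJ)/def2-SVP, B3LYP-D3(BJ)/def2-TZVP//B3LYP-D3(BJ)/def2-SVP raises the barrier, counted from the separated molecules, by 3.9 kcal/mol; both barriers are in electronic energy in the gas phase. Another changes both functional and basis set: set against B3LYP-D3(BJ)/def2-SVP, ωB97X-D/6-311+G(d,p)//B3LYP-D3(BJ)/def2-SVP raises the barrier, counted from the separated molecules, by 5.6 kcal/mol; both barriers are in electronic energy in the gas phase. A third changes the functional alone: set against B3LYP-D3(BJ)/def2-SVP, PBE0-D3(BJ)/def2-SVP//B3LYP-D3(BJ)/def2-SVP moves the barrier, counted from the separated molecules, by 0.2 kcal/mol: the two values count as about the same; both barriers are in electronic energy in the gas phase.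

The medium comes last. With a polar continuum around the molecules, going from the gas phase to a conductor-like polarizable continuum model of acetonitrile at B3LYP-D3(BJ)/def2-SVP, in electronic energy, moves the barrier, counted from the separated molecules, by 0.6 kcal/mol: the two values count as about the same. For the other solvent, going from the gas phase to a conductor-like polarizable continuum model of toluene at B3LYP-D3(BJ)/def2-SVP, in electronic energy, moves the barrier, counted from the separated molecules, by 0.4 kcal/mol: the two values count as about the same, and going from the gas phase to the SMD (solvation model based on density) continuum model of toluene at B3LYP-D3(BJ)/def2-SVP, in electronic energy, lowers the barrier, counted from the separated molecules, by 1.1 kcal/mol.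

Where does the step lead? The path shows a -28.3 kcal/mol reaction energy at B3LYP-D3(BJ)/def2-SVP in the gas phase, in electronic energy, between the minima at the two ends of the path. The step ends with a -33.4 kcal/mol reaction energy at ωB97M-V/def2-TZVP//B3LYP-D3(BJ)/def2-SVP in the gas phase, in electronic energy, between the minima at the two ends of the path.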